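The groups on and next to the reacting atoms can be read directly from the reaction as drawn, `O=c1o[cH:6][c:1](C(F)(F)F)[cH:2][cH:8]1.CN(C)C(=O)[C:7]#[CH:4]>>CN(C)C(=O)[C:7]1=[CH:4][C@@H:8]2C(=O)O[C@H:6]1[C:1](C(F)(F)F)=[CH:2]2`. As drawn, from left to right, this step is a Diels-Alder reaction of a 2-pyrone with an alkyne.

The pyrone `O=c1[cH:8][cH:2][c:1](C(F)(F)F)[cH:6]o1` is a six-membered ring closed by a ring oxygen and a carbonyl carbon, with four ring carbons between them, in the order C6, C1, C2 and C8. C6 is bonded to the ring oxygen and bears one hydrogen. C8 is bonded to the carbonyl carbon and also bears one hydrogen. These two atoms are the reacting ends of the pyrone, and neither carries a substituent other than hydrogen. C1, the neighbour of C6, carries the trifluoromethyl group. C2 lies between C1 and C8 and bears one hydrogen.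

The alkyne `[CH:4]#[C:7]C(=O)N(C)C` offers two reacting carbons. C4 is the terminal carbon and bears one hydrogen. C7 carries the dimethylamide group, attached through its carbonyl carbon. As drawn, C4 pairs with C8 and C7 pairs with C6. The carbon bearing the amide therefore bonds to the pyrone carbon attached to the ring oxygen.

Two bonds form: C8-C4 and C6-C7. In the pyrone ring, C8-C2 and C1-C6 each drop to a single bond, while C2-C1 rises to a double bond. C4-C7 drops from a triple to a double bond.

New in the product `CN(C)C(=O)[C:7]1=[CH:4][C@H:8]2[CH:2]=[C:1](C(F)(F)F)[C@@H:6]1OC2=O` is a bicyclic skeleton. C6 and C8 are its bridgeheads, each still bearing its hydrogen, and three bridges of two atoms link them: the ring oxygen with the carbonyl carbon, the alkene of C1 and C2 with the trifluoromethyl group on C1, and the alkene of C4 and C7 with the dimethylamide group on C7.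

Counted from the separated molecules: electronic energies, gas phase, geometries from B3LYP-D3(BJ)/def2-SVP throughout. This step's barrier reads 25.4 kcal/mol at B3LYP/def2-SVP and 14.6 kcal/mol at B3LYP-D3(BJ)/def2-SVP, a move by -10.8 kcal/mol. Its class, 77 steps computed alike, has a median of -10.0 kcal/mol for that change, with eight of ten from -11.0 kcal/mol to -8.9 kcal/mol: this step lies inside that span. What to allow for on a next step of this class computed alike: 1.1 kcal/mol around the barrier at B3LYP/def2-SVP with the class's median added, as in eight of ten or more of these steps. On this step itself 25.4 kcal/mol with the median added gives 15.4 kcal/mol, 0.8 kcal/mol from the 14.6 kcal/mol at B3LYP-D3(BJ)/def2-SVP: within that allowance; without the median added the miss is 10.8 kcal/mol; this step is one of the 77 steps counted.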